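Groups on the reacting carbons in `COC[C@@H:7]1[O:3][O:4][O:5][CH2:8]1>>[O+:5]([O-:4])=[CH2:8].COC[CH:7]=[O:3]`: C7 carries a methoxymethyl group and one hydrogen and is a stereocentre as drawn, while C8 is a plain methylene with two hydrogens. The step drawn here, read from left to right, is a cycloreversion of a primary ozonide to a carbonyl oxide and a carbonyl compound. The reactant `COC[C@H:7]1[CH2:8][O:5][O:4][O:3]1` is a saturated five-membered ring of C7, O3, O4, O5 and C8, with the three oxygens in an unbroken chain and C7 bonded directly to C8. Two bonds break: C8-C7 and O4-O3. One fragment is the carbonyl oxide `[CH2:8]=[O+:5][O-:4]`: C8-O5 rises to a double bond, O5 bears the formal positive charge and terminal O4 the formal negative charge. The other is the aldehyde `COC[CH:7]=[O:3]`: O3-C7 rises to a double bond, and C7 is now a trigonal aldehyde carbon. Both barriers are electronic energies in the gas phase, counted from the reactant at its lowest located minimum, on geometries from B3LYP-D3(BJ)/def2-SVP. +0.6 kcal/mol: by so much this step's barrier moves from B3LYP-D3(BJ)/def2-SVP, 16.6 kcal/mol, to B3LYP-D3(BJ)/def2-TZVP, 17.2 kcal/mol. That move has a median of +0.5 kcal/mol in its class (31 steps computed alike) and runs from -0.2 kcal/mol to +1.3 kcal/mol in eight of ten: this step lies inside that span. In the median the class hardly moves, by +0.5 kcal/mol: what matters is the allowance; the barrier at B3LYP-D3(BJ)/def2-TZVP of a next step computed alike is estimated by its barrier at B3LYP-D3(BJ)/def2-SVP with the class's median added, give or take 0.8 kcal/mol: in the class itself that held for eight of ten or more of the steps. This step's own barriers, 16.6 kcal/mol at B3LYP-D3(BJ)/def2-SVP and 17.2 kcal/mol at B3LYP-D3(BJ)/def2-TZVP, differ by 0.6 kcal/mol; with the median added the sum reads 17.1 kcal/mol and misses by 0.1 kcal/mol: within the allowance. This step is itself among the 31 steps counted.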